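`CC(C)[C:6]1=[C:8](C)[CH2:7]N(C)[CH2:9]1>>CC(C)[c:6]1[c:8](C)[cH:7]n(C)[cH:9]1.[H][H]`

`CN1[CH2:9][C:6](F)=[C:8](C)[CH2:7]1>>Cn1[cH:9][c:6](F)[c:8](C)[cH:7]1.[H][H]`

The pair shown is made of two reactions of a single class: from left to right as drawn, a loss of dihydrogen from a five-membered ring (a 1,4-elimination across the ring) each time.

One group separates the two structures: the isopropyl member has an isopropyl group on C6, and the fluoro member has a fluorine atom there. The left-hand side of each reaction is a single molecule, a ring that holds one nitrogen atom, with a double bond between C6 and C8. C7 and C9, the two ring carbons bonded to nitrogen, each carry two hydrogens, among them H7 on C7 and H9 on C9. The right-hand side of each reaction is two molecules: dihydrogen and a pyrrole ring, with one hydrogen remaining on each of C7 and C9. For both members, the new bond is H9-H7, and the bonds that are gone are H9-C9 and C7-H7. Within the ring, C9-C6 rises to a double bond, C8-C7 rises to a double bond, and C6-C8 drops to a single bond. The changed group stands on C6 on both sides of each reaction. C6 is an atom of the ring bonds C9-C6 and C6-C8, and it is next to C9, the carbon that holds H9 on the left-hand side. C7, the carbon that holds H7 there, is further off, with C8 between it and C6.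

What is compared throughout is the reaction energy at B3LYP-D3(BJ)/def2-SVP in the gas phase; which member has the lower, that is the more negative, reaction energy is said only for differences above 1.0 kcal/mol; a reaction energy is, for both members, the difference between the separate, relaxed molecules of the two sides, left-hand side subtracted from right-hand side; the structures of reactants and products were optimised once, at B3LYP-D3(BJ)/def2-SVP, and their harmonic frequencies come from that level too; free energy is meant at 298.15 K, with each molecule as an ideal gas at 1 atm; both reactions split one molecule into two; the entropy gained with the new free motion enters only the free energy, with a minus sign.

The isopropyl member's reaction energy in electronic energy amounts to 6.8 kcal/mol, the fluoro member's to 9.2 kcal/mol; the difference comes to 2.4 kcal/mol, and the lower value belongs to the isopropyl member.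

In free energy, -8.3 kcal/mol is computed as the reaction energy of the isopropyl member, -6.3 kcal/mol as that of the fluoro member: the isopropyl member is lower in reaction energy by 2.0 kcal/mol.

The fluoro member's reaction energy less the isopropyl member's equals the energy of an exchange on paper, in which the fluoro member's reaction runs forwards and the isopropyl member's backwards.

On going from electronic energy to free energy the reaction energy of the isopropyl member shifts by -15.1 kcal/mol, the one of the fluoro member by -15.5 kcal/mol; the difference reads +2.4 kcal/mol in electronic energy and +2.0 kcal/mol in free energy and so changes by 0.4 kcal/mol.

Within the class (213 counted pairs from 178 reactions), a pair's difference changes by a median of 0.2 kcal/mol, against 14.7 kcal/mol for a reaction energy alone, both as sizes; in eight pairs out of ten the change is 0.4 kcal/mol or less; of 88 pairs with a lower member in electronic energy, that member is still the lower in free energy in 74, the other one in none, and the call is too close in 14; this pair was itself counted.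

For one more pair from the class, take the difference as it stands in electronic energy and use that value in free energy: eight pairs out of ten stay within 0.4 kcal/mol; of the 88 ranked pairs the ranking survives in 74; one reaction energy alone shifts by 14.7 kcal/mol in the median, at least double the 0.2 kcal/mol of a difference; the counts compare one setting with the other and give no verdict on the harmonic treatment.

Carried over unchanged, this pair's difference would be off by 0.4 kcal/mol, within the 0.4 kcal/mol allowed; in electronic energy as in free energy, the lower reaction energy belongs to the isopropyl member.

How often such an estimate holds was counted on some computed cases of the class; for further cases it may hold less often.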